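One pair of molecules, four paths, and at each step the sceptic asks what has to be known. The starting structures are `C/[CH:1]=[CH:7]/[CH:3]=[CH:8]/Cl` and `FC[CH:9]=[O:2]`, the same for all four. Which atoms meet? Path 3 is drawn as `C/[CH:1]=[CH:7]/[CH:3]=[CH:8]/Cl.FC[CH:9]=[O:2]>>C[C@H:1]1[CH:7]=[CH:3][C@@H:8](Cl)[C@@H:9](CF)[O:2]1`: C8-C9 forms, C1-O2 forms, and the oxygen ends up on the carbon that carries the methyl group, in `C[C@H:1]1[CH:7]=[CH:3][C@@H:8](Cl)[C@@H:9](CF)[O:2]1`. Path 4 makes the same two bonds and arrives at `C[C@H:1]1[CH:7]=[CH:3][C@@H:8](Cl)[C@H:9](CF)[O:2]1`, a product that differs from that of path 3 in the arrangement at C9. Path 1 joins the two molecules the other way round: C1-C9 forms, C8-O2 forms, and the oxygen ends up on the carbon that carries the chlorine, in `C[C@@H:1]1[CH:7]=[CH:3][C@H:8](Cl)[O:2][C@@H:9]1CF`. Path 2 makes those same two bonds and arrives at `C[C@@H:1]1[CH:7]=[CH:3][C@H:8](Cl)[O:2][C@H:9]1CF`, which differs from the product of path 1 in the arrangement at C9. Along every path C3-C7 rises to a double bond, and C1-C7, C3-C8 and C9-O2 drop to single bonds. The reacting atoms form a ring of six atoms at each transition state; paths 3 and 1 go by the name endo, paths 4 and 2 by the name exo.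

One measure has to be fixed before the questions: by bond order is meant the Wiberg bond order in the IAO basis, at B3LYP-D3(BJ)/def2-SVP. How far have the new bonds come at each transition state? How high does each barrier stand? Can the four be told apart at all?

Take path 3 and its saddle point. In the calculation, C8-C9 stands at 47% of its change in bond order at the transition state of path 3, and C1-O2 stands at 36% of its change in bond order. For the new ring as a whole, the two forming bonds have made 42% of their change in bond order on average. The same structure has a synchronicity of 0.87 at the transition state of path 3. What height goes with it? The level is ωB97M-V/def2-TZVP//B3LYP-D3(BJ)/def2-SVP in the gas phase, the energies are given in electronic energy and a barrier is counted from the separated molecules, unless something else is named. Path 3 has a barrier on path 3 of 21.5 kcal/mol in electronic energy above the separated molecules at ωB97M-V/def2-TZVP//B3LYP-D3(BJ)/def2-SVP in the gas phase.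

Path 1 brings the other pairing of atoms, again endo. Here C1-C9 stands at 50% of its change in bond order at the transition state of path 1, and C8-O2 stands at 32% of its change in bond order. Its saddle point shows a synchronicity of 0.78 at the transition state of path 1. The height is the next thing to ask for, and path 1 has a barrier on path 1 of 22.3 kcal/mol in electronic energy above the separated molecules at ωB97M-V/def2-TZVP//B3LYP-D3(BJ)/def2-SVP in the gas phase.

Path 4 returns to the pairing of path 3, now exo. The optimised structure has these values: C8-C9 stands at 45% of its change in bond order at the transition state of path 4, and C1-O2 stands at 35% of its change in bond order. Its saddle point shows a synchronicity of 0.88 at the transition state of path 4. For its height, path 4 has a barrier on path 4 of 21.0 kcal/mol in electronic energy above the separated molecules at ωB97M-V/def2-TZVP//B3LYP-D3(BJ)/def2-SVP in the gas phase.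

Path 2 remains, with the pairing of path 1 in its exo form. At this saddle point, C1-C9 stands at 47% of its change in bond order at the transition state of path 2, and C8-O2 stands at 33% of its change in bond order. The structure shows a synchronicity of 0.83 at the transition state of path 2. Path 2 has a barrier on path 2 of 25.7 kcal/mol in electronic energy above the separated molecules at ωB97M-V/def2-TZVP//B3LYP-D3(BJ)/def2-SVP in the gas phase.

Can one path now be named from these heights? The barrier in electronic energy above the separated molecules at ωB97M-V/def2-TZVP//B3LYP-D3(BJ)/def2-SVP in the gas phase of path 4 and that of path 3 lie 0.5 kcal/mol apart, which counts as about the same. Path 4 and path 3 lie too close to name a winner. What of the other two? Going from path 1 to path 4 lowers the barrier in electronic energy above the separated molecules at ωB97M-V/def2-TZVP//B3LYP-D3(BJ)/def2-SVP in the gas phase by 1.3 kcal/mol, from 22.3 kcal/mol to 21.0 kcal/mol. The highest barrier in electronic energy above the separated molecules at ωB97M-V/def2-TZVP//B3LYP-D3(BJ)/def2-SVP in the gas phase in the series is 25.7 kcal/mol, on path 2. The series spans a range of 4.7 kcal/mol between the lowest and the highest value of the barrier in electronic energy above the separated molecules at ωB97M-V/def2-TZVP//B3LYP-D3(BJ)/def2-SVP in the gas phase in the series.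

What can be said of the saddle points themselves? The transition state is central in all four paths. And within path 1, which new bond has come further? C1-C9 is further along than C8-O2 at the transition state of path 1.

And the products? In rising order of the reaction energy in electronic energy between the separate, relaxed molecules of the two sides at ωB97M-V/def2-TZVP//B3LYP-D3(BJ)/def2-SVP in the gas phase: path 2, -33.3 kcal/mol; path 3, -30.9 kcal/mol, and path 4, -30.7 kcal/mol, and path 1, -30.1 kcal/mol, about the same.

A sceptic also asks how far the gap hangs on the level. Path 3 shows a barrier on path 3 of 15.9 kcal/mol in electronic energy above the separated molecules at B3LYP-D3(BJ)/def2-SVP in the gas phase. Path 4 shows a barrier on path 4 of 14.1 kcal/mol in electronic energy above the separated molecules at B3LYP-D3(BJ)/def2-SVP in the gas phase.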